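The bond to be made in `C[Si](C)(C)C[C:3]#[N+:7][CH-:2][C:6](C#N)=[CH2:5]>>C[Si](C)(C)C[C:3]1=[N:7][CH:2]=[C:6](C#N)[CH2:5]1` is C3-C5, and none has to break outright. Other bonds change their drawn order: C3-N7 goes from triple to double, C2-C6 rises to a double bond, and C6-C5 drops to a single bond. The left side carries formal charges, plus on N7 and minus on C2; the right side carries none. The cyano group stays on C6 and the trimethylsilylmethyl group stays on C3. The product carries a five-membered ring. The step drawn here, read from left to right, is a 1,5-electrocyclisation of a C-vinyl nitrile ylide.

Where do the structures come from? The saddle point and the minima on both sides were optimised at B3LYP-D3(BJ)/def2-SVP in the gas phase; every other level here is a single point on those structures. What, then, does a change of level do to the barrier of this step? Unless the sentence names something else, read every energy as electronic energy at B3LYP-D3(BJ)/def2-SVP in the gas phase and every barrier as measured from the reactant at its lowest located minimum.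

Start with the level that differs from the geometry's own by the dispersion term alone. At B3LYP-D3(BJ)/def2-SVP, in electronic energy, the D3(BJ) dispersion term moves the barrier, counted from the reactant at its lowest located minimum, by 0.2 kcal/mol: the two values count as about the same.

The basis set stays the same in the remaining levels. What does a change to another functional do? In electronic energy in the gas phase, the change from B3LYP-D3(BJ)/def2-SVP to PBE0-D3(BJ)/def2-SVP//B3LYP-D3(BJ)/def2-SVP moves the barrier, counted from the reactant at its lowest located minimum, by 0.9 kcal/mol: the two values count as about the same. And the remaining level? In electronic energy in the gas phase, the change from B3LYP-D3(BJ)/def2-SVP to ωB97X-D/def2-SVP//B3LYP-D3(BJ)/def2-SVP lowers the barrier, counted from the reactant at its lowest located minimum, by 1.2 kcal/mol.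

With the shifts settled, how high is the barrier itself? Keeping the structures of the saddle point and of the minima on both sides as B3LYP-D3(BJ)/def2-SVP gave them, the barrier in electronic energy above the reactant at its lowest located minimum in the gas phase is 13.8 kcal/mol at B3LYP-D3(BJ)/def2-SVP, 13.6 kcal/mol at B3LYP/def2-SVP, 12.9 kcal/mol at PBE0-D3(BJ)/def2-SVP and 12.6 kcal/mol at ωB97X-D/def2-SVP.

What remains open is the energy of the whole step, from `C=C(C#N)[CH-][N+]#CC[Si](C)(C)C` to `C[Si](C)(C)CC1=NC=C(C#N)C1`. The calculation arrives at a reaction energy that comes to -41.3 kcal/mol in electronic energy between the reactant and the product, each at its lowest located minimum at B3LYP-D3(BJ)/def2-SVP in the gas phase. Next in the same order of levels comes a reaction energy that comes to -40.8 kcal/mol in electronic energy between the reactant and the product, each at its lowest located minimum at B3LYP/def2-SVP//B3LYP-D3(BJ)/def2-SVP in the gas phase. That order continues with a reaction energy that comes to -48.0 kcal/mol in electronic energy between the reactant and the product, each at its lowest located minimum at PBE0-D3(BJ)/def2-SVP//B3LYP-D3(BJ)/def2-SVP in the gas phase. It closes with a reaction energy that comes to -49.8 kcal/mol in electronic energy between the reactant and the product, each at its lowest located minimum at ωB97X-D/def2-SVP//B3LYP-D3(BJ)/def2-SVP in the gas phase.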